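What does a single methyl group added at the reacting carbon do to the attack of a tertiary amine on a bromoalkane? With bromomethane, the step is drawn as `Cc1cc(C)nc(N(CC[N:2](C(C)C)C(C)C)C(=O)N(C)C)c1.[CH3:6][Br:4]>>Cc1cc(C)nc(N(CC[N+:2](C(C)C)(C(C)C)[CH3:6])C(=O)N(C)C)c1.[Br-:4]`. N2 carries two isopropyl groups and a two-carbon chain, and it bonds to C6 of the partner while the C6-Br4 bond breaks. With bromoethane, the step is drawn as `Cc1cc(C)nc(N(CC[N:2](C(C)C)C(C)C)C(=O)N(C)C)c1.C[CH2:6][Br:4]>>Cc1cc(C)nc(N(CC[N+:2](C(C)C)(C(C)C)[CH2:6]C)C(=O)N(C)C)c1.[Br-:4]`. The substrate is the same in both reactions, and N2, C6 and Br4 are the reacting atoms in each. The pyridine ring and the carbonyl group on the far end of the chain take no part in the bonds that change. In each product, N2 bears four carbon groups and a formal positive charge, and Br4 stands as bromide. The change sits on C6: in bromomethane this carbon bears three hydrogens, in bromoethane two hydrogens and a methyl group. That methyl group stands on the carbon at which N2-C6 forms and C6-Br4 breaks. Two questions are open. What happens to the barrier, and what do the two bonds at C6 look like at each transition state? Gas-phase electronic energy is meant, counted from the partners' complex, except where stated. A neural network potential named OrbMol v2 supplied both geometries and energies. From the bromomethane member to the bromoethane member the barrier goes up by 7.0 kcal/mol, from 24.6 kcal/mol to 31.6 kcal/mol. The methyl group stands on the carbon that N2 approaches, and attention turns to the forming bond: how long is N2-C6 in each structure? N2-C6 at the transition state of the bromomethane member, 2.07 Å, and that bond at the transition state of the bromoethane member, 2.06 Å, are about the same. And what of the breaking bond at that same carbon? C6-Br4 at the transition state of the bromomethane member, 2.42 Å, is shorter than that bond at the transition state of the bromoethane member, 2.55 Å. Each step is a displacement of halide from an alkyl halide by a tertiary amine. The barrier is that of a single initial conformer. The potential was trained to match ωB97M-V/def2-TZVPD.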